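`C=CC[N:5]=[N+:8]=[N-:4].C/[CH:1]=[CH:2]\[N+](=O)[O-]>>C=CC[N:5]1[N:8]=[N:4][C@@H:2]([N+](=O)[O-])[C@H:1]1C`

`C=C[N:5]=[N+:8]=[N-:4].C/[CH:1]=[CH:2]\[N+](=O)[O-]>>C=C[N:5]1[N:8]=[N:4][C@@H:2]([N+](=O)[O-])[C@H:1]1C`

One class holds both reactions shown: taken from left to right as drawn, either one is a 1,3-dipolar cycloaddition of an azide to an alkene.

Both members share one alkene, with a methyl group on C1 and a nitro group on C2. In both, this alkene stands on the left-hand side beside an azide, a chain of three nitrogen atoms in the order N5, N8, N4 that carries its substituent on N5. The right-hand side of each member holds a single molecule, a five-membered ring of N5, N8, N4, C2 and C1. This ring has two bonds that the left-hand side lacks, N5-C1 and N4-C2. C1-C2 and N5-N8 each drop to a single bond, and no bond breaks. The one group that is changed is the substituent on N5: allyl in the allyl member, vinyl in the vinyl member. On the left-hand side it sits directly on N5, the azide end that receives a new bond. On the right-hand side it sits on the same atom, now a ring atom next to C1. In the allyl member, a methylene carbon stands between N5 and the carbon-carbon double bond of the group. In the vinyl member, a carbon of that double bond is itself attached to N5.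

The same structures, those optimised at B3LYP-D3(BJ)/def2-SVP, are used at both levels; only the level changes; the reaction energies stay electronic and in the gas phase; right-hand side less left-hand side, taken between the separate, relaxed molecules of the two sides: that is either member's reaction energy; which member has the lower, that is the more negative, reaction energy is said only for differences above 1.0 kcal/mol. At B3LYP-D3(BJ)/def2-SVP the reaction energy of the allyl member is -28.4 kcal/mol and that of the vinyl member -27.1 kcal/mol: a difference of 1.3 kcal/mol, and the allyl member lies lower. The reaction energies at ωB97M-V/def2-TZVP are -30.7 kcal/mol (the allyl member) and -30.6 kcal/mol (the vinyl member); with a difference of 0.1 kcal/mol no lower member is named. The difference, the vinyl member's reaction energy less the allyl member's, is itself a reaction energy: that of a formal exchange, the vinyl member's reaction run forwards and the allyl member's run backwards. As the level changes, the allyl member's reaction energy shifts by -2.3 kcal/mol, the vinyl member's by -3.5 kcal/mol; the difference between the two changes by 1.2 kcal/mol, from +1.3 kcal/mol to +0.1 kcal/mol. The count for this class covers 490 pairs built from 505 reactions: the median shift of a reaction energy is 2.9 kcal/mol in size, the median change of a difference 0.4 kcal/mol; eight in ten differences change by 0.9 kcal/mol or less; for the 350 pairs that can be ranked at B3LYP-D3(BJ)/def2-SVP, the ranking at ωB97M-V/def2-TZVP is the same in 297, reversed in 3 and too close to call in 50; this pair was itself counted. If a further pair from the class is to be judged, carry the difference at B3LYP-D3(BJ)/def2-SVP over unchanged; eight times out of ten the difference at ωB97M-V/def2-TZVP lies within 0.9 kcal/mol of that; of the 350 ranked pairs the ranking survives in 297; for a single reaction energy the median shift is 2.9 kcal/mol, two times the difference's 0.4 kcal/mol or more; the accuracy of either level is not what these counts test. Carried over unchanged, this pair's difference would be off by 1.2 kcal/mol, outside the 0.9 kcal/mol allowed; at B3LYP-D3(BJ)/def2-SVP the lower reaction energy belongs to the allyl member; at ωB97M-V/def2-TZVP the call is too close.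

How often such an estimate holds was counted on some computed cases of the class; for further cases it may hold less often.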